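Begin at the reactant end of the path, before any bond has started to change, and take the reaction as drawn: `CCc1ccc[c:2](-[c:4]2[n:1][o:8][c:7](=O)[o:3]2)c1>>CCc1ccc[c:2]([N:1]=[C:4]=[O:3])c1.O=[C:7]=[O:8]`.

As drawn, from left to right, this step is a loss of carbon dioxide from a dioxazolone to an isocyanate (the Lossen type).

What do you have on the left? The reactant is `CCc1ccc[c:2](-[c:4]2[n:1][o:8][c:7](=O)[o:3]2)c1`, a benzene ring that carries two groups. Read the labels with care. C2 is a carbon of the benzene ring, and through it the ring holds the five-membered dioxazolone ring at C4. Walk round that five-membered ring and you pass C4, N1, O8, C7 and O3, and then you are back at C4. So C4 stands between N1 and O3, and C2 is its third neighbour. What does C7 carry? It has a carbonyl oxygen outside the ring, and with O8 and O3 that gives it three oxygen neighbours. N1 has its two ring neighbours, C4 and O8, and bears no substituent at all.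

And what sits near C2? The second group on the benzene ring is the ethyl group, and it stands meta to C2. Both positions ortho to C2 carry hydrogen, so the reacting carbon has plain ring carbons on either side.

Now look to the right. There you find two molecules: the isocyanate `CCc1ccc[c:2]([N:1]=[C:4]=[O:3])c1` and carbon dioxide, `O=[C:7]=[O:8]`. What has to change to get from one side to the other? Take the bonds one at a time. C2-N1 forms, and the benzene ring ends up on nitrogen. C2-C4 breaks, so C2 has exchanged C4 for N1. N1-O8 breaks. C7-O3 breaks. Those two cuts open the five-membered ring in two places and free C7 with O8 and the carbonyl oxygen. O8-C7 rises to a double bond, and that completes the carbon dioxide. C4-O3 rises to a double bond, and N1, C4 and O3 make up the isocyanate group.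

Count them: one bond forms, three break, and two gain in order. How far have the four forming and breaking bonds come at the top of the path, and how high is that top?

At B3LYP-D3(BJ)/def2-SVP in the gas phase: electronic energies, counted from the minimum at the reactant end of the path; a bond's progress is the share made of its change in Wiberg bond order between the path's two ends. 42.2 kcal/mol is the barrier, -45.4 kcal/mol the reaction energy. The saddle point in numbers: C2-N1 2.14 Å (bond order 0.18), C2-C4 1.53 Å (bond order 0.84), N1-O8 1.95 Å (bond order 0.34) and C7-O3 2.06 Å (bond order 0.24). At the saddle point the four forming and breaking bonds have come 45% of their way on the mean; its class, 65 steps computed alike, has a median of 45%, with eight of ten from 44% to 46%: this step lies at that median. These steps split at their median reaction energy, -46.0 kcal/mol: the more downhill half has its saddle points at a median of 45%, the other half at 46%: within a point of each other: in this class the two halves do not part; this step is of the less downhill half. Three classes computed alike, in the order of their median reaction energies, each with that median and with the median of how far the bonds have come at its saddle points: this step's own class, 65 steps: -46.0 kcal/mol, 45%; 68 steps of the kind a [2+2] cycloaddition of two ketenes to a cyclobutane-1,3-dione: -27.8 kcal/mol, 39%; 333 steps of the kind a cheletropic loss of carbon monoxide from a cyclic ketone to a diene: +28.4 kcal/mol, 58%. On a next step of this step's class allow for one point to either side of the class's median: eight of ten or more of its steps lie within that.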